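`COC(=O)[C:10]1=[C:3](C(=O)N(C)C)[N:7](C)[C:5](=[O:2])[C:1]1=[O:9]`

The bonds at stake are N7-C5, C5-C1, N7-C3, C5-O2, C1-C10 and C10-C3, all of them in the reaction as drawn: `COC(=O)[C:10]1=[C:3](C(=O)N(C)C)[N:7](C)[C:5](=[O:2])[C:1]1=[O:9]>>COC(=O)[C:10](/[C:3](C(=O)N(C)C)=[N:7]/C)=[C:1]=[O:9].[C-:5]#[O+:2]`. The step drawn here, read from left to right, is a loss of carbon monoxide from a pyrrole-2,3-dione to an imidoylketene.

The reactant is built on a five-membered ring of four carbons and one nitrogen, and going around it the atoms run C10, C3, N7, C5, C1 and back to C10. C10 and C3 share the ring's carbon-carbon double bond. C10 bears a methyl ester group, C3 a dimethylamide group and N7 a methyl group. C5 is the carbonyl carbon attached to N7, with O2 on it. C1 is the neighbouring carbonyl carbon, with O9 on it, and it stands between C5 and C10. No ring atom carries hydrogen, and no hydrogen changes place in this step. The ester and amide groups are drawn alike on both sides of the arrow.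

Two bonds break, N7-C5 and C5-C1, and both of them are bonds to C5. No bond forms between atoms that were unbonded in the reactant. C5 departs with O2 alone as carbon monoxide, `[C-:5]#[O+:2]`, where C5-O2 rises to a triple bond, drawn with a negative formal charge on C5 and a positive one on O2. The other four ring atoms remain as the open chain of `C/[N:7]=[C:3](\C(=O)N(C)C)[C:10](=[C:1]=[O:9])C(=O)OC`. In this chain, N7-C3 rises to a double bond, and N7 is an imine nitrogen that keeps its methyl group. C10-C3 drops to a single bond, and C1-C10 rises to a double bond. C1 now carries double bonds to both C10 and O9, which makes up the ketene unit.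

In this class one molecule passes through the saddle point; level, geometries and harmonic frequencies: B3LYP-D3(BJ)/def2-SVP, gas phase; both barriers count from the reactant at its lowest located minimum. Added here is the change in zero-point energy, the energy that a molecule's vibrations keep even at absolute zero. This reaction's barrier: 44.0 kcal/mol in electronic energy, 40.5 kcal/mol with zero-point energy; the correction is -3.5 kcal/mol. 176 reactions of the class are counted: their median correction is -3.5 kcal/mol, and four of five run from -3.7 kcal/mol to -3.2 kcal/mol. Taking 3.5 kcal/mol off the electronic barrier of each of these reactions gave the one with zero-point energy to within 0.3 kcal/mol in at least four cases in five: the margin to keep. 44.0 kcal/mol less 3.5 kcal/mol leaves 40.5 kcal/mol; computed: 40.5 kcal/mol; the gap, 0.0 kcal/mol, lies inside the margin.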